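`C[NH:3][CH:2](N)[O:6][C:1](C)(C)C`

Which bonds have to be made and which have to be broken among C1, N3, C2 and O6? Start from the reaction as drawn: `C[NH:3][CH:2](N)[O:6][C:1](C)(C)C>>C[NH:3][C:1](C)(C)C.N[CH:2]=[O:6]`. The steps classed with this one are steps that start from one molecule, taken from two public data sets and computed anew; they share one pattern of bonds with it: a carbon-nitrogen bond forms, a carbon-nitrogen bond breaks, a carbon-oxygen bond breaks and a carbon-oxygen single bond becomes a double bond. In the steps of one class the same bonds change and the same ones share an atom; the members have at most 10 non-hydrogen atoms.

What do you have in the reactant `C[NH:3][CH:2](N)[O:6][C:1](C)(C)C`? It is a single open-chain molecule built around C2. C2 carries one hydrogen and three other atoms: the nitrogen of an amino group, N3 and O6. N3 bears a methyl group and one hydrogen. O6 links C2 to C1, and C1 is the carbon of a tert-butyl group that bears its three methyl groups. Now, what has to change? C1-O6 breaks and C2-N3 breaks, while C1-N3 forms and C2-O6 rises to a double bond. How many atoms make up the reacting core? Four: at the saddle point, C1, N3, C2 and O6 form a ring of four atoms. And what do you get out of it? You get two molecules. In the amine `C[NH:3][C:1](C)(C)C`, N3 now bears the tert-butyl group through the new C1-N3 bond, next to its methyl group and its hydrogen. In formamide, `N[CH:2]=[O:6]`, C2 now bears a double bond to O6.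

Electronic energies in the gas phase, barriers from the minimum at the reactant end of the path; both levels on geometries from B3LYP-D3(BJ)/def2-SVP. The barrier of this step: 74.0 kcal/mol at M06-2X/def2-TZVP; 70.7 kcal/mol at ωB97M-V/def2-TZVP; the move, -3.3 kcal/mol. In its class, 128 steps computed alike, the same change comes to -2.5 kcal/mol in the median and to between -3.8 kcal/mol and -1.5 kcal/mol in eight of ten: this step lies inside that span. To estimate the barrier at ωB97M-V/def2-TZVP of a next step computed alike, take its barrier at M06-2X/def2-TZVP, add the median of the class and keep 1.3 kcal/mol as allowance; eight of ten or more of the counted steps lay inside. With nothing added this step's barriers at M06-2X/def2-TZVP and at ωB97M-V/def2-TZVP lie 3.3 kcal/mol apart; adding the median gives 71.5 kcal/mol and leaves 0.8 kcal/mol: within the allowance. This step is one of the 128 steps counted.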